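`C[CH:6](C)[S:1][S@:5](C(F)(F)F)=[O:7]`

What does swapping the group on S5 do to this step, in which a sulfur-sulfur bond breaks?

The single change is the group on S5: a trifluoromethyl group in `C[CH:6](C)[S:1][S@@:5](=[O:7])C(F)(F)F` and a 2-furyl group in `C[CH:6](C)[S:1][S@:5](=[O:7])c1ccco1`. Everything else is identical. S5 also carries O7 and S1, and S1 is joined to C6, the carbon that bears two methyl groups and H6.

Take the trifluoromethyl step with its labels, `C[CH:6](C)[S:1][S@:5](C(F)(F)F)=[O:7]>>C[C:6](C)=[S:1].FC(F)(F)[S:5][OH:7]`, and read it bond by bond. H6-O7 forms, H6-C6 breaks and S1-S5 breaks, all in the same step. C6-S1 rises to a double bond, and S5-O7 drops to a single bond. The 2-furyl step is drawn the same way, with the other group on S5. In each member the reacting atoms form a ring of five atoms at the transition state.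

So the changed group sits directly on a reacting atom, S5, whose bond to S1 breaks. That leaves three things open. How high is the barrier with each group? How do the three bonds stand at each transition state? And what charge sits on S5, the atom that carries the change?

The barriers come first, and one convention covers them: unless the sentence names something else, read every energy as electronic energy at ωB97M-V/def2-TZVP on geometries from B3LYP-D3(BJ)/def2-SVP in the gas phase and every barrier as measured from the reactant at its lowest located minimum. In the calculation, the trifluoromethyl member has a 28.9 kcal/mol barrier in electronic energy above the reactant at its lowest located minimum at ωB97M-V/def2-TZVP//B3LYP-D3(BJ)/def2-SVP in the gas phase for the trifluoromethyl member. The 2-furyl member has a 29.9 kcal/mol barrier in electronic energy above the reactant at its lowest located minimum at ωB97M-V/def2-TZVP//B3LYP-D3(BJ)/def2-SVP in the gas phase for the 2-furyl member. Set side by side, the barrier in electronic energy above the reactant at its lowest located minimum at ωB97M-V/def2-TZVP//B3LYP-D3(BJ)/def2-SVP in the gas phase of the 2-furyl member lies 1.1 kcal/mol above that of the trifluoromethyl member.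

Now look at each transition state. For charges and bond progress, one convention applies: charges are IAO charges and bond orders are Wiberg bond orders in the IAO basis, at B3LYP-D3(BJ)/def2-SVP. S5 carries the new group. The bond to ask about is S1-S5, and then H6-O7 and H6-C6, the two bonds of the moving hydrogen. How long is each in the two members, and what charge sits on H6, C6 and O7? The two members are about the same in the H6-O7 distance, the H6-C6 distance, the S1-S5 distance, the charge on H6, the charge on C6 and the charge on O7, all at the transition state.

Within each member, how do the three bonds stand against one another? H6-O7, H6-C6 and S1-S5 are about equally far along at the transition state of the trifluoromethyl member. Turning to the other group, H6-O7, H6-C6 and S1-S5 are about equally far along at the transition state of the 2-furyl member. As for the place of the saddle point on the path, the transition state is central in both members.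

That leaves the two sulfur atoms of the breaking bond. On S5, the atom that bears the change, the charge on S5 at the transition state of the 2-furyl member, 0.73 e, is more positive than that at the transition state of the trifluoromethyl member, 0.64 e. On S1, at the other end of S1-S5, the trifluoromethyl member shows a charge of -0.04 e on S1 at the transition state of the trifluoromethyl member, and the 2-furyl member shows a charge of -0.06 e on S1 at the transition state of the 2-furyl member.

Where does the step end? Both members give `C[C:6](C)=[S:1]` and a partner that keeps its group on S5, with the former H6 now on O7: `OSC(F)(F)F` and `OSc1ccco1`. The reaction energy in electronic energy between the separate, relaxed molecules of the two sides at ωB97M-V/def2-TZVP//B3LYP-D3(BJ)/def2-SVP in the gas phase for the trifluoromethyl member, 11.3 kcal/mol, and that for the 2-furyl member, 12.0 kcal/mol, are about the same.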